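In `O=c1o[cH:7][c:1](-c2ccccc2)[cH:6][cH:3]1.Br[C:8]#[CH:9]>>O=C1O[C@H:7]2[C:1](c3ccccc3)=[CH:6][C@@H:3]1[CH:9]=[C:8]2Br`, the bonds to be made are C3-C9 and C7-C8, and no bond breaks as drawn. As drawn, from left to right, this step is a Diels-Alder reaction of a 2-pyrone with an alkyne. The pyrone `O=c1[cH:3][cH:6][c:1](-c2ccccc2)[cH:7]o1` is a six-membered ring of five carbons and one oxygen, running through the carbonyl carbon, the ring oxygen, C7, C1, C6 and C3. C7 bears one hydrogen and is bonded to the ring oxygen. C3 bears one hydrogen and is bonded to the carbonyl carbon. C1 carries the phenyl group, and C6 bears one hydrogen. The two atoms that receive new bonds, C3 and C7, are separated by C6 and C1 on one side of the ring and by the ester group on the other. The partner `[CH:9]#[C:8]Br` has two alkyne carbons: C8 bears the bromine and C9 bears a hydrogen. As drawn, C9 joins the carbon next to the carbonyl group, and C8 joins the carbon next to the ring oxygen. Written with alternating double bonds, the pyrone has its double bonds in the ring at C1-C7 and C3-C6. Each of these drops to a single bond, C6-C1 rises to a double bond, and the triple bond C9-C8 becomes a double bond. The product `O=C1O[C@@H:7]2[C:8](Br)=[CH:9][C@H:3]1[CH:6]=[C:1]2c1ccccc1` is bicyclic: a new six-membered carbon ring contains C3, C6, C1, C7, C8 and C9, and the ester group spans C3 and C7 as a bridge of two atoms. C7 now bears the ring oxygen, C1, C8 and a hydrogen; C3 bears the carbonyl carbon, C6, C9 and a hydrogen. Counted from the separated molecules: electronic energies, gas phase, geometries from B3LYP-D3(BJ)/def2-SVP throughout. This step's barrier reads 22.1 kcal/mol at M06-2X/def2-TZVP and 21.0 kcal/mol at ωB97M-V/def2-TZVP, a move by -1.1 kcal/mol. That move has a median of -0.5 kcal/mol in its class (163 steps computed alike) and runs from -1.0 kcal/mol to -0.1 kcal/mol in eight of ten: this step lies under the lower end of that span. A small median move, -0.5 kcal/mol: what counts on a next step of this class computed alike is the allowance, 0.5 kcal/mol around the barrier at M06-2X/def2-TZVP with the median added: it held in eight of ten or more of these steps. This step's own sum, 21.6 kcal/mol, misses its barrier at ωB97M-V/def2-TZVP by 0.6 kcal/mol: more than the allowance; taken as it is, the barrier at M06-2X/def2-TZVP misses that at ωB97M-V/def2-TZVP by 1.1 kcal/mol; this step is one of the 163 steps counted.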